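On seeing `O=Cc1cn[c:3]([N:9]=[N+:7]=[N-:5])[n:6]c1>>O=Cc1cn[c:3]2[n:9][n:7][n:5][n:6]2c1`, the forecaster thought that the terminal azide nitrogen N5 would have to reach the adjacent ring nitrogen N6. As drawn, from left to right, this step is an azide-tetrazole ring closure. The azide group is attached through N9, with N7 in the middle and N5 at its free end. It stands on C3, and C3 lies between N6 and the other nitrogen of the six-membered ring. A formyl group sits on the ring carbon opposite C3. The product as drawn carries a five-membered ring fused to the six-membered one. N6-N5 forms as the one new bond, and no bond breaks as drawn.

The forecaster pictured the lone pair of N6 as the nucleophilic end of the closure and N5 as the electrophilic end. It reasoned that the second ring nitrogen would make N6 a weaker donor. It expected the formyl group to pull further electron density away from N6. The forecaster argued that both effects would push the barrier up. Against that, it reasoned that an intramolecular closure would pay only small costs once the azide pointed toward N6. The forecaster judged that the deactivating effects would have the edge in the final figure for the barrier. For the forming bond it inferred a length from the nonbonded separation in the reactant and the bond in the product. The forecaster pictured a transition state with the azide starting to bend and the new bond partly formed. It concluded that such a transition state would be central.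

The calculation locates a saddle point with a single imaginary frequency of 303i cm-1. Along the path the bonds change in one stage. Unless something else is named, an energy here is an electronic energy at ωB97M-V/def2-TZVP on geometries from B3LYP-D3(BJ)/def2-SVP in the gas phase, and a barrier is counted from the minimum at the reactant end of the path. The azide faces a barrier in electronic energy above the minimum at the reactant end of the path at ωB97M-V/def2-TZVP//B3LYP-D3(BJ)/def2-SVP in the gas phase that comes to 24.3 kcal/mol. The blind forecast of 24.0 kcal/mol for the barrier in electronic energy above the minimum at the reactant end of the path at ωB97M-V/def2-TZVP//B3LYP-D3(BJ)/def2-SVP in the gas phase was 0.3 kcal/mol too low, which counts as a hit. The full step carries a reaction energy of 2.6 kcal/mol in electronic energy between the minima at the two ends of the path at ωB97M-V/def2-TZVP//B3LYP-D3(BJ)/def2-SVP in the gas phase.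

The geometry of the saddle point has N6-N5 at 1.93 Å at the transition state. The forecast of 1.95 Å for N6-N5 was 0.02 Å too long, which counts as a hit. The closed ring ends the path with N6-N5 at 1.35 Å at the product end of the path.

Bond orders are Wiberg bond orders in the IAO basis and charges are IAO charges, at B3LYP-D3(BJ)/def2-SVP. At N6 the path opens with a charge of -0.33 e on N6 at the reactant end of the path and reaches a charge of -0.19 e on N6 at the transition state. At N5 the same two points carry a charge of -0.10 e on N5 at the reactant end of the path and a charge of -0.04 e on N5 at the transition state. Among the bonds whose computed order changes are N6-N5, C3-N9 and N7-N5, though in the product's Kekulé form N7-N5 stays double and N9-N7 drops to a single bond. The saddle point shows a bond order of 0.48 for N6-N5, alongside a bond order of 1.25 for C3-N9 and a bond order of 2.10 for N7-N5. N6-N5 has covered 39% of the way to its product bond order. The blind forecast that the transition state would be central does not hold: the saddle point is early.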